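In `C[C:6](C)=[S+:3][O-:8].C[C:5]#[C:7]c1cccc(F)c1>>C[C:6]1(C)[S:3][O:8][C:7](c2cccc(F)c2)=[C:5]1C`, are C6-C5 and O8-C7 the bonds that have to be made, and does anything have to be broken?

The step drawn here, read from left to right, is a 1,3-dipolar cycloaddition of a sulfine (a thiocarbonyl oxide) to an alkyne.

Yes, C6-C5 and O8-C7 are the two bonds that form, and the drawing shows no bond that breaks outright. What the drawing does show is C6-S3 dropping to a single bond, while the triple bond C5-C7 becomes a double bond.

Take the sulfine first, `C[C:6](C)=[S+:3][O-:8]`. Its C6 carries two methyl groups and a double bond to S3. S3 carries a formal positive charge and a single bond to O8, and O8 carries a formal negative charge. The three atoms C6, S3 and O8 make a chain, and its two ends are the atoms that react.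

Now the alkyne, `C[C:5]#[C:7]c1cccc(F)c1`. Here C5 carries a methyl group, and C7 carries a phenyl ring with fluorine at the meta position. The chain ends meet these two carbons in one particular way: C6 binds the carbon with the methyl group, and O8 binds the carbon with the phenyl ring.

The product is `C[C:5]1=[C:7](c2cccc(F)c2)[O:8][S:3][C:6]1(C)C`, a ring of five atoms: C6, S3, O8, C7 and C5. In it, S3 and O8 stand next to each other and carry no formal charge. C6 holds two methyl groups along with S3 and C5.

A barrier is counted from the separated molecules; the geometries are those optimised in the gas phase, and a solvent model enters by single-point energies on them; barriers are told in electronic energy, at B3LYP-D3(BJ)/def2-SVP. In the gas phase this step's barrier is 16.4 kcal/mol; in a conductor-like polarizable continuum model of toluene it is 17.6 kcal/mol, a shift of +1.2 kcal/mol with the change of medium. Among the steps counted for the class, 695 in all, eight of ten shifts lie from +0.9 kcal/mol to +2.3 kcal/mol, around a median of +1.7 kcal/mol; this step belongs to those counted and lies within that span. With a further step of the class in view, to get the barrier in the conductor-like model of toluene, add 1.7 kcal/mol to the one in the gas phase, the margin being 0.8 kcal/mol, the span's greatest distance from the median; no error of a continuum model is in that margin, only the spread of the shift. On the present step 16.4 kcal/mol plus 1.7 kcal/mol comes out at 18.1 kcal/mol, and the calculation in the conductor-like model of toluene has 17.6 kcal/mol, a distance of 0.5 kcal/mol, inside the margin; had nothing been added, 1.2 kcal/mol would lie between the two. Oxidised sulfur needs a larger basis than def2-SVP. With the geometries unchanged, a better level, ωB97M-V/def2-TZVP, gives this step a gas-phase barrier of 26.3 kcal/mol.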